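Before I look at any computed path, I read the two substrates. The ring `Cl[c:3]1nc[cH:2][n:1][n:4]1` has six atoms, and C3 in it carries the chlorine, with N4 on one side and an unlabelled ring nitrogen on the other. N4 is bonded to N1, and N1 to C2, which carries a hydrogen. The alkyne `[CH:6]#[C:5]CC(OC)OC` is terminal: C6 carries a hydrogen, and C5 carries a methylene group joined to a carbon with two methoxy groups. The step as drawn is `Cl[c:3]1nc[cH:2][n:1][n:4]1.COC(C[C:5]#[CH:6])OC>>COC(C[c:5]1[cH:2]cn[c:3](Cl)[cH:6]1)OC.[N:1]#[N:4]`.

Comparing the two sides, C3-C6 and C2-C5 are the new bonds, and C3-N4 and N1-C2 break. N1 and N4 leave as `N#N`. What stays is the ring of `COC(C[c:5]1[cH:2]cn[c:3](Cl)[cH:6]1)OC`, six atoms with one nitrogen. The chlorine is still on C3, C6 now sits between C3 and C5, and the side chain with the methoxy groups is on C5, next to C2. That placement is what I care about when I plan a route.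

As drawn, from left to right, this step is a Diels-Alder reaction of a triazine or pyridazine with an alkyne in which dinitrogen leaves in the same kinetic step. From the saddle point the path followed at this level leads down to the aromatic ring and dinitrogen and passes the bicyclic adduct's geometry without stopping at a minimum.

Now for the path itself, and two conventions for reading it. Unless something else is named, an energy here is an electronic energy at B3LYP-D3(BJ)/def2-SVP in the gas phase and a barrier is counted from the complex of the two partners. The bond orders are of Wiberg's kind, in the IAO basis.

I look at C3 and C6, at C2 and C5, and at the ring bonds C3-N4 and N1-C2: 2% into the stretch of the path in which the bonds change, the electronic energy at B3LYP-D3(BJ)/def2-SVP in the gas phase stands at 18.0 kcal/mol above the complex of the two partners; C3-C6 is 2.42 Å long (bond order 0.11), C2-C5 is 2.47 Å long (0.10), C3-N4 is 1.35 Å long (1.36), N1-C2 is 1.35 Å long (1.41).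

Where does the transition state lie? 18% of the stretch of the path in which the bonds change lies before the transition state. And how far have the bonds come there? Judged by how far the bond changes have come at the transition state, 21% on average (under 40% early, over 60% late), the transition state is early; the per cent of the stretch says where it lies on the way, which is another measure. The calculation gives a barrier of 26.2 kcal/mol above the complex of the two partners, in electronic energy at B3LYP-D3(BJ)/def2-SVP in the gas phase. Beside it stands a barrier of 28.1 kcal/mol above the complex of the two partners, in electronic energy at ωB97M-V/def2-TZVP//B3LYP-D3(BJ)/def2-SVP in the gas phase.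

Do the four bonds change together or one after the other? Along the path C3-C6 and C2-C5 change together, and along the path C3-N4 and N1-C2 change together. Between the two pairs, along the path C3-C6 changes before C3-N4, and along the path C2-C5 changes before N1-C2. In figures, C3-C6 is half changed at 30% of the stretch of the path in which the bonds change, and C2-C5 is half changed at 32% of that stretch. For the ring bonds, C3-N4 is half changed at 63% of that stretch, and N1-C2 is half changed at 65% of that stretch.

Now the same four bonds again, with an eye on C3-N4 and N1-C2: 49% into the stretch of the path in which the bonds change, the electronic energy at B3LYP-D3(BJ)/def2-SVP in the gas phase stands at 17.0 kcal/mol below the complex of the two partners; C3-C6 is 1.58 Å long (bond order 0.96), C2-C5 is 1.57 Å long (0.95), C3-N4 is 1.53 Å long (0.88), N1-C2 is 1.52 Å long (0.91). The path goes on beyond the point at 49% of that stretch: the energy there is still 81.6 kcal/mol above the minimum at the product end of the path. The calculation finds a reaction energy that comes to -98.6 kcal/mol between the minima at the two ends of the path, in electronic energy at B3LYP-D3(BJ)/def2-SVP in the gas phase.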